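Student: Where does the new ring in this reaction come from, and how high is the barrier to closing it?

Tutor: Start with the drawing, `COC(OC)[N+:5](=[CH2:6])[CH-:8]/[CH:7]=[CH:3]/C>>COC(OC)[N:5]1[CH2:6][C@H:3](C)[CH:7]=[CH:8]1`. On the left, N5 carries the dimethoxymethyl group and a positive formal charge. It is bonded to two carbons: C6, a methylene end, and C8, which carries the negative formal charge. C8 is joined to C7, and C7 is double-bonded to C3, which bears a methyl group. On the right, N5, C6, C3, C7 and C8 make up a five-membered ring, and C3 is a stereocentre that still holds its methyl group.

The step drawn here, read from left to right, is a 1,5-electrocyclisation of a C-vinyl azomethine ylide.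

One new bond forms, C6-C3. In the drawing, N5-C6 drops to a single bond, C7-C3 drops to a single bond, and C8-C7 rises to a double bond. So the questions are these. How close have the two ends come at the saddle point? How far has each bond moved there? Where does the step end?

Take the distance. The calculation finds C6-C3 at 2.50 Å at the transition state, and then C6-C3 at 1.55 Å at the product end of the path.

Now the bonds. Charges are IAO charges and bond orders are Wiberg bond orders in the IAO basis, at B3LYP-D3(BJ)/def2-SVP. The new bond has a C6-C3 bond order of 0.43 at the transition state, and C6-C3 stands at 30% of its change in bond order. Along the rest of the framework stand an N5-C6 bond order of 1.25, a C8-C7 bond order of 1.49 and a C7-C3 bond order of 1.43.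

Where does that place the saddle point between the two ends, and is there any stop on the way? The saddle point is early, and the path runs in one stage.

That leaves the energy. What follows is electronic energy at ωB97M-V/def2-TZVP on geometries from B3LYP-D3(BJ)/def2-SVP in the gas phase, with each barrier counted from the reactant at its lowest located minimum, wherever nothing else is named. Closing the ring takes a barrier of 6.9 kcal/mol in electronic energy above the reactant at its lowest located minimum at ωB97M-V/def2-TZVP//B3LYP-D3(BJ)/def2-SVP in the gas phase. The step ends with a -49.2 kcal/mol reaction energy in electronic energy between the reactant and the product, each at its lowest located minimum at ωB97M-V/def2-TZVP//B3LYP-D3(BJ)/def2-SVP in the gas phase.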